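`C/[N+:3]([CH2-:4])=[CH:6]/C.FC(F)(F)[CH:5]=[CH2:7]>>C[N:3]1[CH2:4][CH2:7][C@H:5](C(F)(F)F)[C@@H:6]1C`

`C/[N+:3]([CH2-:4])=[CH:6]/C.CO[CH:5]=[CH2:7]>>CO[C@@H:5]1[C@H:6](C)[N:3](C)[CH2:4][CH2:7]1`

The two reactions shown share their class: either one, taken from left to right as drawn, is a 1,3-dipolar cycloaddition of an azomethine ylide to an alkene.

The two drawings differ at a single place, the group on C5: a trifluoromethyl group, joined through its carbon, in the trifluoromethyl member, and a methoxy group, joined through its oxygen, in the methoxy member. In each member the left-hand side holds two molecules. One is the azomethine ylide, the same in both: N3 bears a methyl group and a formal positive charge, and it is joined to the methylene end C4, which bears a formal negative charge, and by a double bond to C6, which carries a methyl group. The other is an alkene, with C5 doubly bonded to the methylene end C7. The right-hand side holds one neutral molecule, a saturated five-membered ring of the atoms N3, C4, C7, C5 and C6. Two new bonds stand there, C6-C5 and C4-C7. The C6-N3 bond drops to a single bond, as does the C5-C7 bond, and the formal charges on N3 and C4 are gone. C5 is itself an atom whose bonds change, and the varied group sits directly on it on each side: on an alkene carbon on the left, on a ring carbon bonded to C6 and C7 on the right.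

Lower means further towards the negative; at 1.0 kcal/mol or less apart, two reaction energies are too close to call; only the medium changes; the reaction energies stay electronic and at B3LYP-D3(BJ)/def2-SVP; one definition serves both members: right-hand side less left-hand side, taken between the separate, relaxed molecules of the two sides; the same structures, those optimised in the gas phase, are used in both media. In the gas phase the reaction energy of the trifluoromethyl member is -70.1 kcal/mol and that of the methoxy member -62.3 kcal/mol; the difference comes to 7.8 kcal/mol, and the lower value belongs to the trifluoromethyl member. The reaction energies in a conductor-like polarizable continuum model of toluene are -68.8 kcal/mol (the trifluoromethyl member) and -61.0 kcal/mol (the methoxy member), so that the trifluoromethyl member lies 7.8 kcal/mol lower. The difference, the methoxy member's reaction energy less the trifluoromethyl member's, is what a formal exchange would cost or give: the methoxy member's reaction forwards together with the trifluoromethyl member's backwards. The step from the gas phase to the conductor-like model of toluene changes the reaction energy of the trifluoromethyl member by +1.3 kcal/mol and that of the methoxy member by +1.3 kcal/mol: the difference stays at +7.8 kcal/mol, the same to the tenth. For 381 pairs from 354 reactions of the class, 0.3 kcal/mol is the median size of a difference's change, 2.3 kcal/mol that of a reaction energy's shift; in eight pairs out of ten the change is 0.5 kcal/mol or less; ranking is possible in the gas phase for 298 pairs: in the conductor-like model of toluene the ranking comes out the same in 288, opposite in none, too close to call in 10; this pair is part of that count. For a pair of the class that was not counted, take the difference in the conductor-like model of toluene to be its value in the gas phase: within 0.5 kcal/mol of that value eight times out of ten; the ranking is kept in 288 of 298 ranked pairs; single reaction energies are shifted at least twice as much, 2.3 kcal/mol against 0.3 kcal/mol in the median; the accuracy of the continuum model is not what these counts test. The rule holds exactly here: the difference is the same to the tenth at both settings; in the gas phase as in the conductor-like model of toluene, the lower reaction energy belongs to the trifluoromethyl member.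

How often such an estimate holds was counted on some computed cases of the class; for further cases it may hold less often.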